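Which bonds have to be made and broken in `C[CH2:9][OH:1].Brc1ccc([N:6]=[CH2:4])cc1>>C[CH:9]=[O:1].Brc1ccc([NH:6][CH3:4])cc1`? As drawn, from left to right, this step is an uncatalysed transfer of two hydrogens from an alcohol to an imine. H9-C4 forms and H1-N6 forms, while H9-C9 breaks and O1-H1 breaks. What do you start from? On one side stands ethanol, `C[CH2:9][OH:1]`, whose C9 carries a methyl group, O1, H9 and one further hydrogen, and whose O1 carries H1. Beside it stands the imine `[CH2:4]=[N:6]c1ccc(Br)cc1`: C4 is a methylene end, double-bonded to N6, and N6 is bonded to a benzene ring that bears a bromine para to N6. Which atoms give up the hydrogens? The neighbouring pair C9 and O1 of the alcohol. Which atoms take them up? C4 and N6, the two ends of the imine double bond. What do you get? On the other side you find acetaldehyde, `C[CH:9]=[O:1]`, and the amine `[CH3:4][NH:6]c1ccc(Br)cc1`. C9-O1 rises to a double bond. C4-N6 drops to a single bond. With H9 on it, C4 is a methyl group on N6, and H1 is the one hydrogen on N6.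

A reaction energy is the difference between the separate, relaxed molecules of the two sides; the geometries come from B3LYP-D3(BJ)/def2-SVP and stay the same at both levels; electronic energies in the gas phase are used throughout. At B3LYP-D3(BJ)/def2-SVP this step's reaction energy is -14.9 kcal/mol; at ωB97M-V/def2-TZVP it is -12.3 kcal/mol; the shift is +2.6 kcal/mol. Over 168 counted steps of this class, the median shift is +1.7 kcal/mol, with eight of ten between +0.2 kcal/mol and +2.8 kcal/mol; this step, one of those counted, lies inside that span. On a further step of the class, the estimate of the reaction energy at ωB97M-V/def2-TZVP is the value at B3LYP-D3(BJ)/def2-SVP plus 1.7 kcal/mol, allowing 1.5 kcal/mol (how far the span above reaches from its median); the margin is on the shift between the two levels alone, not on how accurate either level is. Worked on this step, -14.9 kcal/mol plus 1.7 kcal/mol makes -13.2 kcal/mol, where ωB97M-V/def2-TZVP gives -12.3 kcal/mol; the difference, 0.9 kcal/mol, is inside the margin.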